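On seeing `CCOC(=O)[C:4]1=[C:6](C#N)[C@H:8]2O[C@@H:3]1[CH:9]=[CH:5]2>>CCOC(=O)[C:4]#[C:6]C#N.o1[cH:8][cH:5][cH:9][cH:3]1`, the forecaster thought of one bicyclic molecule falling apart into two in a single event. The step drawn here, read from left to right, is a retro-Diels-Alder loss of an alkyne from a 7-oxanorbornadiene to a furan. The drawn structures fix the atoms. C3 and C8 are the bridgeheads, linked through the ring oxygen and through the C5-C9 double bond. C4 bears the ester group, C6 bears the cyano group, and a double bond joins C4 and C6. C3-C4 and C8-C6 break. C4-C6 rises to a triple bond in the drawn alkyne, while in the drawn furan C8-C5 and C9-C3 rise to double bonds and C5-C9 drops to a single bond.

The forecaster reasoned that both breaking bonds were ordinary sigma bonds that should go in the same event. It expected one pericyclic transition state with the two distances stretched to roughly the same degree. The forecaster reasoned that the ester group on C4 should conjugate more strongly with the developing triple bond than the cyano group on C6 would, and that C3-C4 should run slightly ahead of C8-C6. It guessed a figure for each of the two distances on that footing. The forecaster assumed that each stretched bond would lie between the reactant bond and full separation. It pictured the furan fragment as only partly developed at that point, and it concluded that the transition state should be central. The forecaster reasoned that the new furan ring and the splitting of one molecule into two should ease the climb, and that the cost of cleaving two carbon-carbon bonds at once should stand against them. It concluded with a figure for the free-energy barrier.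

Now the computed structures. The calculation starts from C8-C6 at 1.57 Å at the reactant end of the path and C3-C4 at 1.55 Å. The optimised saddle structure then shows C8-C6 at 2.58 Å at the transition state. The forecast of 2.19 Å for C8-C6 proved 0.39 Å too short. For the bridge bond on the ester side, the same structure has C3-C4 at 1.89 Å. The forecast of 2.26 Å for C3-C4 proved 0.37 Å too long.

The electronic side of this structure comes next. By bond order is meant the Wiberg bond order in the IAO basis, by charge the IAO charge, at B3LYP-D3(BJ)/def2-SVP. The two bridge bonds carry a bond order of 0.21 for C8-C6 at the transition state and a bond order of 0.51 for C3-C4. The ring of the coming furan shows a bond order of 1.39 for C8-C5, a bond order of 1.25 for C9-C3 and a bond order of 1.50 for C5-C9. The bond of the coming alkyne stands at a bond order of 2.15 for C4-C6. The ester-bearing carbon carries -0.02 e on C4 at the reactant end of the path and -0.06 e on C4 at the transition state. The cyano-bearing carbon carries -0.02 e on C6 at the reactant end of the path and -0.09 e on C6 at the transition state.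

How far has each bridge bond come? C8-C6 has covered 78% of the way to its product bond order, and C3-C4 has covered 47% of the way to its product bond order. The two breaking bonds have made 63% of their change in bond order on average. The blind forecast that the transition state would be central does not hold: this is a late transition state. Along the path C3-C4 lags behind C8-C6, and along the path the bonds change in one stage.

The energies remain. Unless the sentence names something else, read every energy as free energy (low modes after Grimme, 1 M) at ωB97M-V/def2-TZVP on geometries from B3LYP-D3(BJ)/def2-SVP in the gas phase and every barrier as measured from the reactant at its lowest located minimum. For the whole step the calculation arrives at a reaction energy that comes to 9.7 kcal/mol between the separate, relaxed molecules of the two sides, in free energy (low modes after Grimme, 1 M) at ωB97M-V/def2-TZVP//B3LYP-D3(BJ)/def2-SVP in the gas phase. The climb to the saddle point comes out as a barrier that comes to 37.1 kcal/mol above the reactant at its lowest located minimum, in free energy (low modes after Grimme, 1 M) at ωB97M-V/def2-TZVP//B3LYP-D3(BJ)/def2-SVP in the gas phase. The blind forecast of 27.0 kcal/mol for the barrier in free energy (low modes after Grimme, 1 M) above the reactant at its lowest located minimum at ωB97M-V/def2-TZVP//B3LYP-D3(BJ)/def2-SVP in the gas phase proved 10.1 kcal/mol too low.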